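The reactant `C/[CH:4]=[C:5](O)/[CH:1]=[N:2]\O` is an open chain of four reacting atoms. C4 is a carbon that bears a methyl group and one hydrogen. Its neighbour C5 carries a hydroxyl group. C5 is joined in turn to C1, which bears one hydrogen, and C1 is joined to N2, the nitrogen of the oxime end with a hydroxyl group of its own. As drawn, C5-C4 and C1-N2 are double bonds and C5-C1 is the single bond between them. The labelled reaction is `C/[CH:4]=[C:5](O)/[CH:1]=[N:2]\O>>C[CH:4]1[N:2](O)[CH:1]=[C:5]1O`.

In the product `C[CH:4]1[C:5](O)=[CH:1][N:2]1O` the two ends of this chain are joined. C4-N2 forms as the one new bond. C5-C4 drops to a single bond, C5-C1 rises to a double bond, and C1-N2 drops to a single bond. No bond breaks, and the methyl group and both hydroxyl groups stay on the atoms that held them. At the saddle point the reacting atoms C4, C5, C1 and N2 form a ring of four atoms.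

The saddle point and the minima on both sides of it were optimised at B3LYP-D3(BJ)/def2-SVP in the gas phase; each other level is a single point on those structures. How high is the barrier of this ring closure, and by how much does the number differ when the same structures are evaluated at another level? As a convention for every energy below, barriers are counted from the minimum at the reactant end of the path; unless something else is named they are given in electronic energy, in the gas phase, at B3LYP-D3(BJ)/def2-SVP.

The shifts come ahead of the barriers themselves. With the basis set kept and the dispersion term left out, in electronic energy in the gas phase, the change from B3LYP-D3(BJ)/def2-SVP to B3LYP/def2-SVP//B3LYP-D3(BJ)/def2-SVP moves the barrier, counted from the minimum at the reactant end of the path, by 0.7 kcal/mol, which counts as about the same. For the other single-point level, in electronic energy in the gas phase, the change from B3LYP-D3(BJ)/def2-SVP to ωB97M-V/def2-TZVP//B3LYP-D3(BJ)/def2-SVP raises the barrier, counted from the minimum at the reactant end of the path, by 1.6 kcal/mol.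

Now the barriers, in the same order of levels. At the geometry's own level the ring closure has a barrier of 60.4 kcal/mol in electronic energy above the minimum at the reactant end of the path at B3LYP-D3(BJ)/def2-SVP in the gas phase. The single point that omits the dispersion term yields a barrier of 61.1 kcal/mol in electronic energy above the minimum at the reactant end of the path at B3LYP/def2-SVP//B3LYP-D3(BJ)/def2-SVP in the gas phase. The remaining level assigns to the step a barrier of 62.0 kcal/mol in electronic energy above the minimum at the reactant end of the path at ωB97M-V/def2-TZVP//B3LYP-D3(BJ)/def2-SVP in the gas phase.

What separates the two minima at the ends of the path? The optimisation level has a reaction energy in electronic energy between the minima at the two ends of the path at B3LYP-D3(BJ)/def2-SVP in the gas phase that comes to 24.3 kcal/mol. Next stands a reaction energy in electronic energy between the minima at the two ends of the path at B3LYP/def2-SVP//B3LYP-D3(BJ)/def2-SVP in the gas phase that comes to 24.3 kcal/mol. The calculation closes with a reaction energy in electronic energy between the minima at the two ends of the path at ωB97M-V/def2-TZVP//B3LYP-D3(BJ)/def2-SVP in the gas phase that comes to 20.3 kcal/mol.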